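`O=[C:4]=[CH:1]/[CH:6]=[C:5](/C1CCCC1)[CH:3]=[CH2:8]`

Reacting ends as drawn: C4 is the ketene carbon, carrying the oxygen and double-bonded to C1, and C8 is the methylene end of the vinyl group on C5. Written out, the step is `O=[C:4]=[CH:1]/[CH:6]=[C:5](/C1CCCC1)[CH:3]=[CH2:8]>>O=[C:4]1[CH2:8][CH:3]=[C:5](C2CCCC2)[CH:6]=[CH:1]1`. As drawn, from left to right, this step is a six-electron ring closure of a dienylketene to a cyclohexa-2,4-dienone.

Reactant: an open chain with the ketene at one end and the vinyl group at the other. C5 carries the cyclopentyl group and is bonded to C3, while C6 and C1 each have one hydrogen. Across the C6-C5 double bond, C1 and C3 stand cis as drawn. Product: a six-membered ring ketone with a cyclopentyl substituent.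

New on the product side is the C4-C8 bond, a carbon-carbon single bond joining the ketene carbon to the methylene end. No drawn bond breaks outright. C4-C1 drops to a single bond, and so do C6-C5 and C3-C8. C1-C6 rises to a double bond, and C5-C3 rises to a double bond. On the product side, C8 is a ring methylene flanked by the carbonyl carbon C4 and by C3, and C5 is a ring alkene carbon bearing the cyclopentyl group.

Both levels are run on one set of geometries, from B3LYP-D3(BJ)/def2-SVP; the energies are electronic, in the gas phase; a reaction energy is the difference between the reactant and the product, each at its lowest located minimum. The reaction energy of this step is -26.4 kcal/mol at M06-2X/def2-TZVP, -29.0 kcal/mol at ωB97M-V/def2-TZVP; that is a shift of -2.6 kcal/mol. For this class (127 counted steps), the shift has a median of -2.3 kcal/mol, eight of ten from -3.1 kcal/mol to -1.8 kcal/mol; among those counted, this step lies inside that span. Given a further step of the class, take 2.3 kcal/mol off the value at M06-2X/def2-TZVP, and the result estimates that step's reaction energy at ωB97M-V/def2-TZVP, give or take 0.8 kcal/mol (how far that span reaches from its median); the margin tells how well the one level can stand in for the other in this class, not how accurate either is. This step by the rule: -26.4 kcal/mol less 2.3 kcal/mol comes to -28.7 kcal/mol, where ωB97M-V/def2-TZVP gives -29.0 kcal/mol; the two values lie 0.3 kcal/mol apart, inside the margin.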